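The step as drawn is `C1C(CCCCC1)CC[N:1](CCCC)Cc1c[nH]c2cc(C#N)ccc12.[Br:9][CH2:4]C=C>>C=C[CH2:4][N@+:1](CCCC)(CCC1CCCCCC1)Cc1c[nH]c2cc(C#N)ccc12.[Br-:9]`. The nitrogen N1 bears no hydrogen and three carbon substituents: a butyl chain, a cycloheptylethyl chain and a methylene group joined to an indole ring, which carries a cyano group. The methylene carbon C4 bears Br9 and a vinyl group. Between the two sides N1-C4 forms and C4-Br9 breaks. In the product N1 carries a positive formal charge and has four carbon substituents, and Br9 stands as a bromide ion. In kind, the step is a halide displacement at carbon by a tertiary amine. How high does the saddle point of this step lie? How far does that number depend on the kind of energy, and how far on the zero of the count? For the answers, counting starts at the separated molecules, with gas-phase electronic energy, except where stated. The source of both energies and geometries is OrbMol v2, which is a neural network potential. The saddle point of this step has a barrier of 19.6 kcal/mol above the separate molecules, in electronic energy. The treatment of low modes after Grimme gives each vibration an entropy between that of a harmonic oscillator and that of a free rotor, closer to the rotor the softer the vibration, while zero-point energy and enthalpy stay harmonic. Free energy with that treatment comes next. Free energy (298 K and 1 atm, low modes after Grimme) instead of electronic energy raises the barrier from the isolated molecules by 16.0 kcal/mol. The step there has a barrier of 35.6 kcal/mol above the separate molecules, in free energy. Two partners react here, and two zeros are available: the isolated molecules, or the minimum that the two form with one another. From the complex of both partners the electronic barrier is 9.0 kcal/mol higher than from the separated molecules. The saddle point then has a barrier of 28.6 kcal/mol above the partners' complex, in electronic energy. The last figure for this saddle point is a barrier of 30.3 kcal/mol above the complex of both partners, in free energy. The path was followed from one initial conformer. The potential was fitted to ωB97M-V/def2-TZVPD.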